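What can be read off the drawing before any number is asked for? The reactant `N[c:4]1[n:9][n:7][cH:1][n:8][cH:5]1` is a six-membered ring of three carbons and three nitrogens. C4 carries the amino group and stands between N9 and C5. C5 and C1 each carry one hydrogen. N9 and N7 are neighbours, and N8 separates C1 from C5. The product `N[C@:4]12[N:7]3[N:9]1[C@H:5]2[N:8]=[CH:1]3` is a cage. Two bonds must be made across the ring: C4-N7 forms and C5-N9 forms. No bond of the ring is broken as drawn. Each new bond closes a three-membered ring, and C1, N8, C5, C4 and N7 are left in a five-membered ring that keeps a carbon-nitrogen double bond between N8 and C1. The whole change is `N[c:4]1[n:9][n:7][cH:1][n:8][cH:5]1>>N[C@:4]12[N:7]3[N:9]1[C@H:5]2[N:8]=[CH:1]3`.

What would one guess from this alone? A forecaster who saw only the structures expected a very high barrier, because the delocalization of the ring would have to be given up. The forecaster reasoned that closing both bonds at once should be electronically disfavoured, so the path should run in two stages through a single transition state. It reasoned that the amino group on C4 would feed electron density into that carbon and steady the developing charge separation, so that C4-N7 should close before C5-N9. The forecaster judged that the reaction would be strongly uphill, so that the transition state should be late.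

Each of these guesses needs its own number. Two conventions have to be fixed beforehand: by bond order is meant the Wiberg bond order in the IAO basis, and the level is B3LYP-D3(BJ)/def2-SVP in the gas phase and the energies are given in electronic energy, unless something else is named; a barrier is counted from the minimum at the reactant end of the path.

Where do the four reacting atoms stand at the start of the stretch, and what has been paid there? The calculation gives that at 2% of the stretch of the path in which the bonds change the electronic energy at B3LYP-D3(BJ)/def2-SVP in the gas phase is 25.3 kcal/mol above the minimum at the reactant end of the path, with C4-N7 at 2.20 Å (bond order 0.06), C5-N9 at 2.30 Å (0.10).

The next thing to know is where the top of the path sits. According to the calculation, the transition state lies at 64% of the stretch of the path in which the bonds change. On its position: the blind forecast that the transition state would be late does not hold: judged by how far the bond changes have come, the transition state is central.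

How high is that top? The calculation gives a barrier of 80.7 kcal/mol in electronic energy above the minimum at the reactant end of the path at B3LYP-D3(BJ)/def2-SVP in the gas phase. A second level on the same geometry yields a barrier of 74.6 kcal/mol in electronic energy above the minimum at the reactant end of the path at ωB97M-V/def2-TZVP//B3LYP-D3(BJ)/def2-SVP in the gas phase. On the height: the blind forecast of 85.0 kcal/mol for the barrier in electronic energy above the minimum at the reactant end of the path at B3LYP-D3(BJ)/def2-SVP in the gas phase came out 4.3 kcal/mol too high.

What do the two new bonds look like once the top has been passed? The thing to look at is the pair of distances across the ring and their bond orders. The calculation gives that at 75% of the stretch of the path in which the bonds change the electronic energy at B3LYP-D3(BJ)/def2-SVP in the gas phase is 79.1 kcal/mol above the minimum at the reactant end of the path, with C4-N7 at 1.88 Å (bond order 0.47), C5-N9 at 1.60 Å (0.80).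

Do the bonds change in a single sweep or in separate episodes? On the shape of the path: the blind forecast that the path would run in two stages does not hold: along the path the bonds change in one stage.

That leaves the question of sequence between the two closures. For one of them the calculation gives that C4-N7 reaches half of its change at 71% of the stretch of the path in which the bonds change, and for the other that C5-N9 reaches half of its change at 51% of that stretch. On the sequence: the blind forecast that C4-N7 would change before C5-N9 along the path has the numbers leaning against it: they put C5-N9 ahead, though not by enough on every measure for a firm call.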